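Question: for the cycloaddition `N#C[C:8]1=[CH:1]CC[CH:5]=[CH:3]1.O=C[CH:6]=[CH2:9]>>N#C[C:8]1=[CH:3][C@H:5]2CC[C@@H:1]1[CH2:9][C@@H:6]2C=O`, how far does the computed barrier differ from one level of theory to another?

Answer. Two bonds have to be made: C1-C9 forms and C5-C6 forms. They join the ring carbons C1 and C5 of `N#C[C:8]1=[CH:1]CC[CH:5]=[CH:3]1` to the two alkene carbons of `[CH2:9]=[CH:6]C=O`. No bond is broken outright. C1-C8 drops to a single bond, C3-C5 drops to a single bond, and C9-C6 drops to a single bond. C8-C3, drawn single in the starting ring, rises to a double bond. The cyano group stays on C8 and the aldehyde group stays on C6. The product is the bicycle `N#CC1=C[C@H]2CC[C@@H]1C[C@@H]2C=O`. At the saddle point the reacting atoms form a ring of six atoms, and its shape is exo, with the aldehyde partner s-cis.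

The saddle point and the minima on both sides were optimised once, and every other level is a single point on those structures. For the energies that come next, the level is B3LYP-D3(BJ)/def2-SVP in the gas phase and the energies are given in electronic energy, unless something else is named; a barrier is counted from the separated molecules.

What does each change of level do to the barrier, and what does the dispersion term contribute? Start with the dispersion term: at B3LYP-D3(BJ)/def2-SVP, in electronic energy, the D3(BJ) dispersion term lowers the barrier, counted from the separated molecules, by 10.2 kcal/mol. Next, keeping the same functional with the other basis set, going from B3LYP-D3(BJ)/def2-SVP to B3LYP-D3(BJ)/def2-TZVP//B3LYP-D3(BJ)/def2-SVP, in electronic energy in the gas phase, raises the barrier, counted from the separated molecules, by 4.3 kcal/mol. For the next name in the series, going from B3LYP-D3(BJ)/def2-SVP to M06-2X/def2-TZVP//B3LYP-D3(BJ)/def2-SVP, in electronic energy in the gas phase, raises the barrier, counted from the separated molecules, by 7.4 kcal/mol. Turning to the fourth level, going from B3LYP-D3(BJ)/def2-SVP to PBE0-D3(BJ)/def2-SVP//B3LYP-D3(BJ)/def2-SVP, in electronic energy in the gas phase, lowers the barrier, counted from the separated molecules, by 1.5 kcal/mol. For the remaining level, going from B3LYP-D3(BJ)/def2-SVP to ωB97X-D/def2-SVP//B3LYP-D3(BJ)/def2-SVP, in electronic energy in the gas phase, raises the barrier, counted from the separated molecules, by 5.1 kcal/mol.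

How high, then, is the barrier itself at each of these levels? At the geometry's own level the calculation finds a 9.3 kcal/mol barrier in electronic energy above the separated molecules at B3LYP-D3(BJ)/def2-SVP in the gas phase. With the dispersion term left out, the same structures show a 19.5 kcal/mol barrier in electronic energy above the separated molecules at B3LYP/def2-SVP//B3LYP-D3(BJ)/def2-SVP in the gas phase. The single points with the other basis set yield a 13.6 kcal/mol barrier in electronic energy above the separated molecules at B3LYP-D3(BJ)/def2-TZVP//B3LYP-D3(BJ)/def2-SVP in the gas phase. Then comes a 16.7 kcal/mol barrier in electronic energy above the separated molecules at M06-2X/def2-TZVP//B3LYP-D3(BJ)/def2-SVP in the gas phase. The fourth level has a 7.8 kcal/mol barrier in electronic energy above the separated molecules at PBE0-D3(BJ)/def2-SVP//B3LYP-D3(BJ)/def2-SVP in the gas phase. The series of barriers closes with a 14.4 kcal/mol barrier in electronic energy above the separated molecules at ωB97X-D/def2-SVP//B3LYP-D3(BJ)/def2-SVP in the gas phase.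

What does the step release between its two sides? The geometry's own level returns a reaction energy in electronic energy between the separate, relaxed molecules of the two sides at B3LYP-D3(BJ)/def2-SVP in the gas phase that comes to -36.9 kcal/mol. The single points with the other basis set come out as a reaction energy in electronic energy between the separate, relaxed molecules of the two sides at B3LYP-D3(BJ)/def2-TZVP//B3LYP-D3(BJ)/def2-SVP in the gas phase that comes to -28.9 kcal/mol. The third of these is a reaction energy in electronic energy between the separate, relaxed molecules of the two sides at M06-2X/def2-TZVP//B3LYP-D3(BJ)/def2-SVP in the gas phase that comes to -35.5 kcal/mol.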